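`C[C:3]#[CH:8].Fc1c(F)c(F)c([S:1][OH:4])c(F)c1F>>C[C:3](=[CH2:8])[S@:1](c1c(F)c(F)c(F)c(F)c1F)=[O:4]`

`C[C:3]#[CH:8].C1CCC([S:1][OH:4])C1>>C[C:3](=[CH2:8])[S@:1](C1CCCC1)=[O:4]`

Taken from left to right as drawn, the one reaction is a syn addition of a sulfenic acid to an alkyne over five centres, giving the vinyl sulfoxide and so is the other.

The single change between the two reactions is the group on S1: a pentafluorophenyl group in the pentafluorophenyl member, a cyclopentyl group in the cyclopentyl member. In the pentafluorophenyl member that group is a six-membered carbon ring with fluorine on five of its carbons, and the sixth carbon is bonded to S1. In the cyclopentyl member it is a saturated five-membered carbon ring, one carbon of which is bonded to S1. The left-hand side of each member holds two molecules: the alkyne, with a methyl group on C3 and a hydrogen on C8, and the sulfenic acid, in which S1 is bonded to O4 and O4 carries H4. The right-hand side of each member holds one molecule, the vinyl sulfoxide. In both members the right-hand side has two bonds that the left-hand side lacks: C8-H4 and C3-S1. O4-H4 is gone from the right-hand side. C8-C3, a triple bond on the left-hand side, is drawn as a double bond on the right-hand side. Between S1 and O4 the drawing has a single bond on the left-hand side and a double bond on the right-hand side. The varied group sits directly on S1, an atom whose bonds change, on each side: in the sulfenic acid on the left-hand side, and in the vinyl sulfoxide on the right-hand side, where S1 also carries C3 and O4.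

What is compared throughout is the electronic reaction energy in the gas phase; one definition serves both members: right-hand side less left-hand side, taken between the separate, relaxed molecules of the two sides; lower means more negative or less positive, and a lower member is named only where the two differ by more than 1.0 kcal/mol; the structures of reactants and products were optimised once, at B3LYP-D3(BJ)/def2-SVP, and both levels use them. The reaction energies at B3LYP-D3(BJ)/def2-SVP are -21.5 kcal/mol (the pentafluorophenyl member) and -27.5 kcal/mol (the cyclopentyl member); the two differ by 6.0 kcal/mol, with the cyclopentyl member the lower. At ωB97M-V/def2-TZVP, -25.5 kcal/mol is computed as the reaction energy of the pentafluorophenyl member, -30.9 kcal/mol as that of the cyclopentyl member; the difference comes to 5.4 kcal/mol, and the lower value belongs to the cyclopentyl member. On paper, the cyclopentyl member's reaction forwards and the pentafluorophenyl member's backwards add up to an exchange, whose energy is the cyclopentyl member's reaction energy less the pentafluorophenyl member's. The step from B3LYP-D3(BJ)/def2-SVP to ωB97M-V/def2-TZVP changes the reaction energy of the pentafluorophenyl member by -4.0 kcal/mol and that of the cyclopentyl member by -3.4 kcal/mol; the difference was -6.0 kcal/mol and becomes -5.4 kcal/mol: a change of 0.6 kcal/mol. The count for this class covers 217 pairs built from 172 reactions: the median shift of a reaction energy is 4.4 kcal/mol in size, the median change of a difference 0.5 kcal/mol; eight in ten differences change by 1.2 kcal/mol or less; ranking is possible at B3LYP-D3(BJ)/def2-SVP for 144 pairs: at ωB97M-V/def2-TZVP the ranking comes out the same in 124, opposite in none, too close to call in 20; that count includes this pair. Looking ahead to the next pair of this class, estimate the difference at ωB97M-V/def2-TZVP by the one at B3LYP-D3(BJ)/def2-SVP; eight times out of ten the two lie within 1.2 kcal/mol; the ranking is kept in 124 of 144 ranked pairs; single reaction energies are shifted at least twice as much, 4.4 kcal/mol against 0.5 kcal/mol in the median; what is measured is the change of level, not the error of either level. For this pair the rule is off by 0.6 kcal/mol, a miss within the 1.2 kcal/mol that covers eight pairs in ten; the cyclopentyl member stays the lower member, at B3LYP-D3(BJ)/def2-SVP and at ωB97M-V/def2-TZVP.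

How often such an estimate holds was counted on some computed cases of the class; for further cases it may hold less often.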